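`C[C:2](=[C:9](N)N)/[C:6](C)=[CH:7]\C`

Four atoms, C2, C6, C7 and C9, make up the ring of reacting atoms at the saddle point of this step: `C[C:2](=[C:9](N)N)/[C:6](C)=[CH:7]\C>>C[C:2]1=[C:6](C)[CH:7](C)[C:9]1(N)N`. In the reactant, C9 carries two amino groups and is double-bonded to C2. C2 carries a methyl group and is joined by a single bond to C6. C6 carries a methyl group of its own and is double-bonded to C7, and C7 bears a third methyl group and one hydrogen.

The drawn structures say which bonds change. C9-C7 forms. C2-C6 rises to a double bond. C9-C2 drops to a single bond, and C6-C7 drops to a single bond. The product is a ring of four carbon atoms, with the two amino groups on C9.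

Where do the geometries come from? The saddle point and the minima on both sides were optimised at B3LYP-D3(BJ)/def2-SVP in gas phase. The other levels, B3LYP/def2-SVP, M06-2X/def2-TZVP and ωB97M-V/def2-TZVP, are single points on those geometries. Two questions stay open: how high is the barrier at each level, and how far does each single point stand from the level of the geometry?

Take the barrier at the level of the optimisation. What follows is electronic energy at B3LYP-D3(BJ)/def2-SVP in the gas phase wherever nothing else is named, with each barrier counted from the minimum at the reactant end of the path. The calculation puts this ring closure at a barrier of 43.0 kcal/mol in electronic energy above the minimum at the reactant end of the path at B3LYP-D3(BJ)/def2-SVP in the gas phase. The first single point gives a barrier of 43.0 kcal/mol in electronic energy above the minimum at the reactant end of the path at B3LYP/def2-SVP//B3LYP-D3(BJ)/def2-SVP in the gas phase. Next comes a barrier of 46.8 kcal/mol in electronic energy above the minimum at the reactant end of the path at M06-2X/def2-TZVP//B3LYP-D3(BJ)/def2-SVP in the gas phase. The third single point has a barrier of 45.1 kcal/mol in electronic energy above the minimum at the reactant end of the path at ωB97M-V/def2-TZVP//B3LYP-D3(BJ)/def2-SVP in the gas phase.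

What separates the open chain from the closed ring? For the two ends, the optimisation level has a reaction energy of 12.2 kcal/mol in electronic energy between the minima at the two ends of the path at B3LYP-D3(BJ)/def2-SVP in the gas phase. The first single point gives a reaction energy of 11.3 kcal/mol in electronic energy between the minima at the two ends of the path at B3LYP/def2-SVP//B3LYP-D3(BJ)/def2-SVP in the gas phase. Next comes a reaction energy of 10.5 kcal/mol in electronic energy between the minima at the two ends of the path at M06-2X/def2-TZVP//B3LYP-D3(BJ)/def2-SVP in the gas phase. The third single point has a reaction energy of 7.9 kcal/mol in electronic energy between the minima at the two ends of the path at ωB97M-V/def2-TZVP//B3LYP-D3(BJ)/def2-SVP in the gas phase.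

How large is each shift of the barrier? The dispersion term comes up for the first single point: at B3LYP-D3(BJ)/def2-SVP, in electronic energy, the D3(BJ) dispersion term moves the barrier, counted from the minimum at the reactant end of the path, by 0.0 kcal/mol, which counts as about the same. For the second single point, in electronic energy in the gas phase, the change from B3LYP-D3(BJ)/def2-SVP to M06-2X/def2-TZVP//B3LYP-D3(BJ)/def2-SVP raises the barrier, counted from the minimum at the reactant end of the path, by 3.9 kcal/mol. For the third, in electronic energy in the gas phase, the change from B3LYP-D3(BJ)/def2-SVP to ωB97M-V/def2-TZVP//B3LYP-D3(BJ)/def2-SVP raises the barrier, counted from the minimum at the reactant end of the path, by 2.2 kcal/mol.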